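Note to self on this case: the forecaster had the structures, the two bonds that change, the level and the medium to go on, and it had no number from the calculation. Here is the step as drawn: `c12c(cc(cc2cc(-c2n[nH]nn2)c[n:9]1)F)F.Fc1ccc(cc1)[CH2:2][Br:8]>>[nH]1nnc(n1)-c1c[n+:9](c2c(c1)cc(cc2F)F)[CH2:2]c1ccc(F)cc1.[Br-:8]`. The drawing shows a displacement of halide from an alkyl halide by the ring nitrogen of a pyridine-type heteroarene. On the left stand two neutral molecules, the substrate and the fluorobenzyl bromide. On the right stand a cation, with N9 as its charged atom, and bromide. N9-C2 forms and C2-Br8 breaks.

The forecaster reasoned that a neutral pair giving a cation and an anion was the main feature of the step. The forecaster expected the charges at the transition state to be held together by electrostatic attraction alone. The benzylic position should help somewhat, and the bromine should be a good leaving group. The forecaster judged the quinoline nitrogen a poor nucleophile because of the two ring fluorines and the tetrazolyl group. The forecaster pictured the fluorine peri to N9 as adding repulsion against the incoming benzylic carbon. These effects should raise the barrier relative to plain pyridine. The forecaster reasoned that bringing two molecules together would add an entropic penalty on top of the electronic barrier. For the geometry, the carbon-bromine bond should be stretched beyond its normal length. The forming N9-C2 bond should be somewhat longer than the final bond because of the weak nucleophile and the peri fluorine.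

Now the calculation. OrbMol v2 (a neural network potential) provided geometries and energies. Barriers start from the isolated molecules, as gas-phase free energy (1 atm, 298 K, low modes after Grimme), where nothing else is named.

This step carries a barrier that comes to 45.2 kcal/mol. The blind forecast of 32.0 kcal/mol for the barrier was 13.2 kcal/mol too low. The path started from a single initial conformer.

Geometry comes next: the optimised structure has an angle N9-C2-Br8 of 164° in the transition state. Bond orders (Wiberg) and charges stem from GFN2-xTB. The two changing bonds come with an N9-C2 bond order of 0.51 in the transition structure and a C2-Br8 bond order of 0.26.

Now the lengths, with the carbon-bromine bond up for inspection. The computed structures have a C2-Br8 distance of 1.97 Å at the path's reactant end and C2-Br8 measuring 2.72 Å at the saddle point. The forecast of 2.48 Å for C2-Br8 proved 0.24 Å too short.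

For the new bond, the computation returns N9-C2 of length 1.51 Å at the product end of the path and N9-C2 measuring 1.88 Å in the transition state. The forecast of 2.07 Å for N9-C2 lay 0.19 Å too long. The potential mimics ωB97M-V in def2-TZVPD.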